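Look at what has to change in `C[N+:4](=[CH2:7])[CH2-:5].CC(C)(C)[C:6]#[C:3]C>>CC(C)(C)[C:6]1=[C:3](C)[CH2:7][N:4](C)[CH2:5]1`. You have to make two new bonds, C7-C3 and C5-C6, and the drawing asks for no bond to break outright. C7-N4 drops to a single bond, and the triple bond C3-C6 becomes a double bond.

The step drawn here, read from left to right, is a 1,3-dipolar cycloaddition of an azomethine ylide to an alkyne.

Now take the partners one at a time, and read them as you would at the board. In `[CH2:7]=[N+:4]([CH2-:5])C` you find N4 with a formal positive charge. It carries a methyl group and is joined to two carbons: C7, a methylene end held by the double bond, and C5, a methylene end with the formal negative charge. In `C[C:3]#[C:6]C(C)(C)C` the triple bond has a tert-butyl group on C6 and a methyl group on C3. So C7 has to reach the carbon with the methyl group, and C5 the carbon with the tert-butyl group.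

What do you get? In `C[C:3]1=[C:6](C(C)(C)C)[CH2:5][N:4](C)[CH2:7]1` you can walk round a ring of five atoms: C6, C3, C7, N4 and C5, and back to C6. Both formal charges are gone from the drawing. N4 keeps its methyl group, C3 and C6 keep their substituents, and C7 and C5 are now methylene groups in the ring.

That much you can read from the structures. For the rest you need the calculation, and these are its terms. What follows is electronic energy at B3LYP-D3(BJ)/def2-SVP in the gas phase, with each barrier counted from the complex of the two partners, wherever nothing else is named. The bond orders are of Wiberg's kind, in the IAO basis.

Keep your eye on the atom pairs of C7-C3 and C5-C6: the point at 25% of the stretch of the path in which the bonds change has an electronic energy at B3LYP-D3(BJ)/def2-SVP in the gas phase of 6.5 kcal/mol above the complex of the two partners, with 2.58 Å for C7-C3 (bond order 0.15), 2.68 Å for C5-C6 (0.14).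

Where does the transition state lie? The transition state lies at 31% of the stretch of the path in which the bonds change.

How high is the climb to it? The calculation gives a barrier that comes to 6.6 kcal/mol in electronic energy above the complex of the two partners at B3LYP-D3(BJ)/def2-SVP in the gas phase. Beside it stands a barrier that comes to 7.3 kcal/mol in electronic energy above the complex of the two partners at ωB97M-V/def2-TZVP//B3LYP-D3(BJ)/def2-SVP in the gas phase.

Is this transition state early or late? Early or late is judged here by the bond orders: on average the two forming bonds have come 19% of their way at the transition state (early under 40%, late over 60%), which makes it early; the place on the way, in per cent of the stretch, is a second measure. The path has a single stage.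

Now turn to C7-C3 and C5-C6 again, at the far side of the stretch: the point at 98% of the stretch of the path in which the bonds change has an electronic energy at B3LYP-D3(BJ)/def2-SVP in the gas phase of 54.0 kcal/mol below the complex of the two partners, with 1.60 Å for C7-C3 (bond order 0.95), 1.71 Å for C5-C6 (0.92). At 98% of that stretch the path is not yet at its end: the energy there lies 16.6 kcal/mol above the minimum at the product end of the path. For the whole step you have a reaction energy that comes to -70.6 kcal/mol in electronic energy between the minima at the two ends of the path at B3LYP-D3(BJ)/def2-SVP in the gas phase.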